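The reactant `COc1cccc([C:7]2=[C:5](C)[CH2:4][S:8](=O)(=O)[CH2:6]2)c1` is a five-membered ring with one sulfur atom in it. S8 carries two oxygen atoms and is bonded to two methylene carbons, C4 and C6. C4 is bonded to C5, which bears a methyl group. C6 is bonded to C7, which bears a phenyl ring with a methoxy group on it. C5 and C7 are joined by the double bond of the ring.

What has to change between these structures and the products? Two bonds to sulfur break: C4-S8 breaks and C6-S8 breaks. C4-C5 rises to a double bond, C7-C6 rises to a double bond, and C5-C7 drops to a single bond. What remains is the diene `C=C(C)C(=C)c1cccc(OC)c1` beside `O=S=O`. The step drawn here, read from left to right, is a cheletropic loss of sulfur dioxide from a 3-sulfolene to a diene.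

How high is the barrier of this step, then? One saddle point can be quoted with several numbers, so three further questions stand beside this one. From where is the count made, with which method is the energy obtained, and what surrounds the molecule? Energies are given in electronic energy at ωB97M-V/def2-TZVP//B3LYP-D3(BJ)/def2-SVP in the gas phase, unless something else is named, and a barrier is counted from the reactant at its lowest located minimum. For the saddle point of this step, the calculation gives a 34.4 kcal/mol barrier in electronic energy above the reactant at its lowest located minimum at ωB97M-V/def2-TZVP//B3LYP-D3(BJ)/def2-SVP in the gas phase.

From where else can the count start? Here one molecule is the starting material, and the path itself has a minimum at its reactant end, which is a starting point of its own. Counted from that point, the same saddle point has a 34.4 kcal/mol barrier in electronic energy above the minimum at the reactant end of the path at ωB97M-V/def2-TZVP//B3LYP-D3(BJ)/def2-SVP in the gas phase.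

What becomes of the number when the structures stay as they are and only the method of the energy changes? Side by side, keeping the structures of the saddle point and of the minima on both sides as B3LYP-D3(BJ)/def2-SVP gave them, the barrier in electronic energy above the reactant at its lowest located minimum in the gas phase is 19.7 kcal/mol at B3LYP-D3(BJ)/def2-SVP, 24.9 kcal/mol at B3LYP/6-31G(d), 26.5 kcal/mol at B3LYP-D3(BJ)/def2-TZVP, 27.3 kcal/mol at PBE0-D3(BJ)/def2-SVP and 34.4 kcal/mol at ωB97M-V/def2-TZVP.

How large is each shift against the level that supplied the geometries? For the first of the comparisons, going from B3LYP-D3(BJ)/def2-SVP to B3LYP/6-31G(d)//B3LYP-D3(BJ)/def2-SVP, in electronic energy in the gas phase, raises the barrier, counted from the reactant at its lowest located minimum, by 5.2 kcal/mol. For the second, going from B3LYP-D3(BJ)/def2-SVP to B3LYP-D3(BJ)/def2-TZVP//B3LYP-D3(BJ)/def2-SVP, in electronic energy in the gas phase, raises the barrier, counted from the reactant at its lowest located minimum, by 6.8 kcal/mol. For the third, going from B3LYP-D3(BJ)/def2-SVP to PBE0-D3(BJ)/def2-SVP//B3LYP-D3(BJ)/def2-SVP, in electronic energy in the gas phase, raises the barrier, counted from the reactant at its lowest located minimum, by 7.6 kcal/mol.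

One question remains: how far do the surroundings of the molecule move the barrier? Four treatments of the surroundings were applied to this step. In the first pair, going from the gas phase to a conductor-like polarizable continuum model of toluene at B3LYP-D3(BJ)/def2-SVP, in electronic energy, raises the barrier, counted from the reactant at its lowest located minimum, by 1.5 kcal/mol, and going from the gas phase to the SMD (solvation model based on density) continuum model of toluene at B3LYP-D3(BJ)/def2-SVP, in electronic energy, raises the barrier, counted from the reactant at its lowest located minimum, by 1.7 kcal/mol. In the second pair, going from the gas phase to a conductor-like polarizable continuum model of acetonitrile at B3LYP-D3(BJ)/def2-SVP, in electronic energy, raises the barrier, counted from the reactant at its lowest located minimum, by 2.6 kcal/mol, and going from the gas phase to the SMD (solvation model based on density) continuum model of acetonitrile at B3LYP-D3(BJ)/def2-SVP, in electronic energy, raises the barrier, counted from the reactant at its lowest located minimum, by 3.0 kcal/mol.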